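What happens to the bonds when this diazo compound reacts with propene, and how high is the barrier of that step?

Take the groups on the reacting atoms in the reaction as drawn: `COC(=O)[C:9](C#N)=[N+:6]=[N-:5].C[CH:1]=[CH2:3]>>COC(=O)[C@@:9]1(C#N)[N:6]=[N:5][C@H:1](C)[CH2:3]1`. The step drawn here, read from left to right, is a 1,3-dipolar cycloaddition of a diazo compound to an alkene.

In the diazo compound, C9 bears a methyl ester group, joined through its carbonyl carbon, and a cyano group, joined through its carbon; it bears no hydrogen. C9 is doubly bonded to N6, which carries the formal plus charge, and N6 is doubly bonded to the end atom N5, which carries the formal minus charge. The three atoms C9, N6 and N5 make a chain, and its two ends, C9 and N5, are the atoms that gain new partners.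

In propene the double bond joins C1 and C3. C1 bears one hydrogen and the methyl group. C3 is the methylene end, with two hydrogens and no other group.

Now pair the ends as the product has them. Two bonds form: C9-C3 and N5-C1. C9-N6 drops to a single bond, and C3-C1 drops to a single bond. N6-N5 is drawn as a double bond on both sides of the arrow. At the saddle point the reacting atoms C9, N6, N5, C1 and C3 form a ring of five atoms.

What is new in the product is a ring closed by C9-C3 and N5-C1. It is uncharged as drawn, with the ester and cyano groups both on C9 and the methyl group on C1, and its configuration is drawn at C9 and at C1.

In this class two molecules meet at the saddle point; level, geometries and harmonic frequencies: B3LYP-D3(BJ)/def2-SVP; ideal gases, 298.15 K, 1 atm each; barriers count from the separated molecules. Added here are the changes in zero-point energy and thermal enthalpy and the entropy term, which is minus the temperature times the change in entropy. The barrier goes from 15.8 kcal/mol in electronic energy to 29.3 kcal/mol in free energy: by +13.5 kcal/mol. The entropy term alone comes to +12.9 kcal/mol: at the saddle point two molecules move as one unit, and free motion has turned into vibration. 641 reactions counted for the class: a median correction of +14.4 kcal/mol, four in five between +13.4 kcal/mol and +15.5 kcal/mol; here it lies inside that range. A margin of 1.1 kcal/mol around the electronic barrier plus 14.4 kcal/mol took in at least four in five of these reactions: keep it for a further reaction. Here: 15.8 kcal/mol plus 14.4 kcal/mol makes 30.2 kcal/mol, against 29.3 kcal/mol computed: 0.9 kcal/mol apart, inside the margin.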